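`O/[N:2]=[CH:6]/[CH:5]=[N+:9]=[N-:3]`

Let us start with what is on the board. N2 carries a hydroxyl group and is double-bonded to C6, and C6 bears one hydrogen. C6 is joined by a single bond to C5, which also bears one hydrogen and is double-bonded to N9. N9 carries the formal positive charge and is double-bonded to N3. N3 is the terminal atom of the chain: it carries the formal negative charge and bears no other group. The hydroxyl group thus sits on one reacting atom, and the positively charged N9 sits next to the other.

The reaction we have to think through is `O/[N:2]=[CH:6]/[CH:5]=[N+:9]=[N-:3]>>O[n:2]1[n:3][n:9][cH:5][cH:6]1`. On the right, the drawing holds a five-membered ring. The hydroxyl group stays on N2, which is now a ring atom between N3 and C6. The one bond that must form is N2-N3, and it closes that ring. N2-C6, C6-C5 and N3-N9 all stand in the ring as drawn, and no bond breaks as drawn. We will keep our eyes on N2-N3 as we walk from the reactant end of the path to the product end.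

Two conventions go on the board. Energies are given in electronic energy at B3LYP-D3(BJ)/def2-SVP in the gas phase, unless something else is named, and a barrier is counted from the minimum at the reactant end of the path, and bond orders are Wiberg bond orders in the IAO basis.

Let us put our finger on N2 and N3. How long is N2-N3 at our opening point of the path? 25% into the stretch of the path in which the bonds change, the electronic energy at B3LYP-D3(BJ)/def2-SVP in the gas phase stands at 12.3 kcal/mol above the minimum at the reactant end of the path; N2-N3 is 2.25 Å long (bond order 0.27).

We walk on, with N2 and N3 still in view. Where does the transition state lie? The transition state lies at 46% of the stretch of the path in which the bonds change. And how does it stand when we judge it by the bonds, early or late? Judged by how far the bond changes have come, the transition state is early. How high is it? The calculation gives a 13.6 kcal/mol barrier in electronic energy above the minimum at the reactant end of the path at B3LYP-D3(BJ)/def2-SVP in the gas phase, and beside it stands a 15.1 kcal/mol barrier in electronic energy above the minimum at the reactant end of the path at ωB97M-V/def2-TZVP//B3LYP-D3(BJ)/def2-SVP in the gas phase. In how many stages does the path run? The path runs in one stage.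

Our eyes go back to N2 and N3, with the hydroxyl group still on N2. What does N2-N3 look like at the next point we take? 49% into the stretch of the path in which the bonds change, the electronic energy at B3LYP-D3(BJ)/def2-SVP in the gas phase stands at 13.5 kcal/mol above the minimum at the reactant end of the path; N2-N3 is 1.97 Å long (bond order 0.51).

At 49% of that stretch the path is not yet at its end: the energy there lies 24.4 kcal/mol above the minimum at the product end of the path. The step has a reaction energy in electronic energy between the minima at the two ends of the path at B3LYP-D3(BJ)/def2-SVP in the gas phase that comes to -10.9 kcal/mol.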